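Start with what stands on the atoms that react: `[N-:7]=[N+:1]=[O:3].C/[CH:9]=[CH:6]/C1CCCC1>>C[C@H:9]1[N:7]=[N:1][O:3][C@@H:6]1C1CCCC1`. The step drawn here, read from left to right, is a 1,3-dipolar cycloaddition of nitrous oxide to an alkene.

Nitrous oxide is a chain of three atoms, with N1 in the middle, N7 at the nitrogen end and O3 at the oxygen end. Neither end carries any carbon group. As drawn, N1 bears the formal plus charge and N7 the formal minus charge. The alkene has its double bond between C6 and C9. C9 carries a methyl group and one hydrogen, C6 carries a cyclopentyl group and one hydrogen, and the two groups stand trans across the double bond.

The product side is one neutral molecule, a five-membered ring made of C9, N7, N1, O3 and C6. Two bonds are new: O3-C6 joins the end oxygen to the carbon with the cyclopentyl group, and N7-C9 joins the end nitrogen to the carbon with the methyl group. No pair of atoms comes apart in the drawing. C6-C9 drops to a single bond, and O3-N1 drops to a single bond. The formal charges on N1 and N7 are gone. C6 and C9 are now stereocentres, each drawn with its configuration.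

The comparison is of electronic energies in the gas phase; reaction energies are differences between the separate, relaxed molecules of the two sides; the geometries come from B3LYP-D3(BJ)/def2-SVP and stay the same at both levels. For this step the calculation gives a reaction energy of -12.5 kcal/mol at M06-2X/def2-TZVP and of -14.7 kcal/mol at ωB97M-V/def2-TZVP: a shift of -2.2 kcal/mol. For this class (284 counted steps), the same change of level shifts the reaction energy by -2.3 kcal/mol in the median, by -2.9 kcal/mol to -1.8 kcal/mol in eight of ten; among those counted, this step lies inside that span. Given a further step of the class, the reaction energy at ωB97M-V/def2-TZVP is estimated as the one at M06-2X/def2-TZVP less 2.3 kcal/mol; 0.6 kcal/mol is the margin (how far that span reaches from its median); what the margin covers is the shift's spread among the counted steps, not the error of either level. Applied to this step, the rule turns -12.5 kcal/mol into -14.8 kcal/mol (less 2.3 kcal/mol); the value computed at ωB97M-V/def2-TZVP is -14.7 kcal/mol, a gap of 0.1 kcal/mol, inside the margin; without the median shift the two values lie 2.2 kcal/mol apart.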